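In `C/[C:2](=[CH:8]/[C:4](c1ccoc1)=[O:1])[O:7][SiH:9](C)C>>C[C:2](/[CH:8]=[C:4](/c1ccoc1)[O:1][SiH:9](C)C)=[O:7]`, O1-Si9 forms. In the same reaction O7-Si9 breaks. Those are the two bonds that appear or vanish as drawn.

Take the reactant, `C/[C:2](=[CH:8]/[C:4](=[O:1])c1ccoc1)[O:7][SiH:9](C)C`, atom by atom. C2 carries a methyl group, O7 and a double bond to C8. C8 carries one hydrogen and a single bond to C4. C4 is a carbonyl carbon: it has a double bond to O1 and a bond to a furan ring, a five-membered ring with one oxygen, attached through a carbon that does not touch that oxygen. Si9 carries one hydrogen and two methyl groups, and its fourth bond goes to O7. O1 has no bond other than the one to C4. Line the atoms up and the chain reads O7, C2, C8, C4, O1: five atoms, with silicon on one end and a bare carbonyl oxygen on the other.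

Now the product, `C[C:2](=[O:7])/[CH:8]=[C:4](\[O:1][SiH:9](C)C)c1ccoc1`. Here Si9 is bonded to O1, and O7 is a carbonyl oxygen on C2, which still carries its methyl group. C4 keeps the furan ring and now has its double bond to C8. The reactant has a ketone at C4 and a silyl ether at C2; the product has a ketone at C2 and a silyl ether at C4. Both sides hold the same atoms, no formal charge appears in either structure, and no second molecule takes part in the reaction as drawn. The furan ring and the methyl groups stand outside the bond changes, and the hydrogen on Si9 stays where it is.

What does it cost to carry Si9 across from O7 to O1?

Each number in a solvent rests on single points at the gas-phase geometries, in electronic energy at B3LYP-D3(BJ)/def2-SVP, and is set against the gas phase; the barrier is counted from the minimum at the reactant end of the path; up to 0.5 kcal/mol counts as about the same. The calculation finds a barrier of 5.8 kcal/mol in the gas phase. With the conductor-like model, acetonitrile lowers the barrier by 0.7 kcal/mol; toluene lowers it by 0.4 kcal/mol: the second counts as about the same as in the gas phase. With SMD, acetonitrile lowers the barrier by 1.0 kcal/mol; toluene lowers it by 0.4 kcal/mol: the second counts as about the same as in the gas phase. Which of the two continuum models is used, the conductor-like one or SMD, moves the barrier by no more than 0.5 kcal/mol for either solvent. The charges are IAO charges. The labelled atoms are the six in the chain and on its end as drawn, O1, C2, C4, O7, C8 and Si9: O1-Si9 forms, O7-Si9 breaks, C4-C8 rises to a double bond, C2-O7 rises to a double bond, O1-C4 drops to a single bond and C8-C2 drops to a single bond. At the transition state the labelled atoms bear about as much charge, signs aside, as at the reactant end of the path. In every 100 steps computed alike whose labelled atoms bear about as much charge, signs aside, at the transition state, acetonitrile in the conductor-like model lowers the barrier in 46, raises it in 18 and leaves it about the same in 36: this step belongs to the 46 with the lower barrier; in SMD acetonitrile lowers this step's barrier.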